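`Fc1cccc([N:4]=[N+:6]=[N-:7])c1.CC(=O)[C:5]#[CH:1]`

Question: which bonds does the step below make and break, and what becomes of its computed barrier?

N4-C5 and N7-C1 are the two bonds to be made in `Fc1cccc([N:4]=[N+:6]=[N-:7])c1.CC(=O)[C:5]#[CH:1]>>CC(=O)[c:5]1[n:4](-c2cccc(F)c2)[n:6][n:7][cH:1]1`, and the drawing breaks no bond outright. As drawn, from left to right, this step is a 1,3-dipolar cycloaddition of an azide to an alkyne.

The azide, `[N-:7]=[N+:6]=[N:4]c1cccc(F)c1`, is a chain of three nitrogens on a benzene ring: N4 is bonded to the ring, N6 in the middle carries the formal plus charge, and N7 at the free end carries the formal minus charge. A fluorine stands on the benzene ring, meta to the carbon that holds N4. The alkyne, `[CH:1]#[C:5]C(C)=O`, has its triple bond between C1 and C5. C1 is the terminal carbon and carries a hydrogen; C5 carries an acetyl group, joined through the carbonyl carbon.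

The product, `CC(=O)[c:5]1[cH:1][n:7][n:6][n:4]1-c1cccc(F)c1`, is a triazole, a five-membered ring of N4, N6, N7, C1 and C5, with no formal charge on it. In this ring the aryl group on N4 and the acetyl group on C5 stand on neighbouring atoms, and the hydrogen on C1 stands next to N7. C5-C1, a triple bond in the alkyne, is a ring bond in the product, and N4-N6 and N6-N7, drawn double in the azide, are ring bonds there as well.

A solvent model enters by single points alone, on the geometries optimised in the gas phase; the barriers told here are electronic energies, all at B3LYP-D3(BJ)/def2-SVP; the zero of every barrier is the separated molecules. This step has a barrier of 10.6 kcal/mol in the gas phase and one of 11.8 kcal/mol in a conductor-like polarizable continuum model of toluene: the change of medium shifts the barrier by +1.2 kcal/mol. Looking at all 486 counted steps of this class, the median of the shifts is +1.1 kcal/mol, and +0.6 kcal/mol to +1.7 kcal/mol is the span of eight in ten; this step is one of the counted; it lies within that span. When a further step of the class is taken up, its barrier in the gas phase plus 1.1 kcal/mol stands for the one in the conductor-like model of toluene; the margin on that is 0.6 kcal/mol (so far does the span reach from its median); that margin is on the change of medium alone; with 0.6 kcal/mol of margin on 1.1 kcal/mol, eight cases of ten share the sign of the shift, while its size runs from +0.6 kcal/mol to +1.7 kcal/mol. This step's barrier by the rule is 10.6 kcal/mol plus 1.1 kcal/mol, which is 11.7 kcal/mol; in the conductor-like model of toluene the calculation finds 11.8 kcal/mol, so that 0.1 kcal/mol lies between the two, inside the margin; the barrier in the gas phase, left as it is, lies 1.2 kcal/mol from the value computed in the conductor-like model of toluene.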